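Which bonds have to be made and broken in `C/[N:5]=[N+:7](\C)[N-:3]c1ccc(Br)cc1.Br[C:6]#[CH:8]>>C[N:5]1[N:7](C)[N:3](c2ccc(Br)cc2)[CH:8]=[C:6]1Br`, and how high is the barrier to doing it?

The bonds to make are N5-C6 and N3-C8, while N5-N7 drops to a single bond and C6-C8 drops from a triple to a double bond. As drawn, from left to right, this step is a 1,3-dipolar cycloaddition of an azimine to an alkyne. Nothing leaves in this step: every atom on the left of the arrow reappears on the right.

Start with the azimine, `C/[N:5]=[N+:7](\C)[N-:3]c1ccc(Br)cc1`. It is an open chain of three nitrogens, N5, N7 and N3. N5 carries a methyl group and is joined to N7 by a double bond. N7, the middle atom of the chain, carries the other methyl group and a formal positive charge. N3 carries a formal negative charge and a para-bromophenyl group. The N7-N3 link is drawn as a single bond on both sides of the arrow.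

The alkyne, `[CH:8]#[C:6]Br`, is bromoethyne: C6 bears the bromine, C8 bears the hydrogen, and a triple bond joins them. The two ends of the nitrogen chain are the atoms that bond to the alkyne carbons. N5, with its methyl group, pairs with the bromine-bearing C6, and N3, with its aryl group, pairs with the hydrogen-bearing C8.

What is new in the product, `C[N:5]1[C:6](Br)=[CH:8][N:3](c2ccc(Br)cc2)[N:7]1C`, is a five-membered ring of N5, N7, N3, C8 and C6. It is drawn with no formal charges, and its one double bond lies between C6 and C8.

The geometries come from B3LYP-D3(BJ)/def2-SVP; the barriers, electronic energies in the gas phase, count from the separated molecules. The barrier of this step: 11.3 kcal/mol at B3LYP-D3(BJ)/def2-SVP; 14.9 kcal/mol at B3LYP-D3(BJ)/def2-TZVP; the move, +3.6 kcal/mol. For that change the class's median is +5.2 kcal/mol over 255 steps computed alike; eight of ten lie between +3.7 kcal/mol and +6.3 kcal/mol; this step lies under the lower end of that span. The barrier at B3LYP-D3(BJ)/def2-SVP with the class's median added came within 1.5 kcal/mol of the barrier at B3LYP-D3(BJ)/def2-TZVP in eight of ten or more of these steps: allow for as much on a next step of the class. On this step itself 11.3 kcal/mol with the median added gives 16.5 kcal/mol, 1.6 kcal/mol from the 14.9 kcal/mol at B3LYP-D3(BJ)/def2-TZVP: outside that allowance.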